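The forecaster could see the structures, the bonds that change, the level and the medium, but it could see no number of the calculation. The step as drawn is `C[C@@H](C(=O)C(F)(F)F)[c:3]1[n:8][s:7][c:9](=O)[o:2]1>>C[C@@H](C(=O)C(F)(F)F)[C:3]#[N+:8][S-:7].O=[C:9]=[O:2]`. As drawn, from left to right, this step is a loss of carbon dioxide from a 1,3,4-oxathiazol-2-one to a nitrile sulfide.

What do the structures show? The ring of the reactant has five atoms. Going round it one meets C3, N8, S7, C9 and O2. C3 carries the side chain, a carbon bearing a methyl group, a hydrogen and a trifluoroacetyl group. C9 carries the carbonyl oxygen of the ring. Two ring bonds break, C3-O2 and S7-C9. O2 leaves with C9 and its carbonyl oxygen as carbon dioxide, and C3, N8 and S7 stay on the side chain as a row of three atoms, with a triple bond drawn between C3 and N8.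

How high should the barrier be? The forecaster reasoned that the loss of carbon dioxide and the new triple bond would drive the step. It argued that the ring would offer little resistance. Two bonds should still have to stretch at once, and the nitrile sulfide should be a high-energy product. The forecaster expected the electron-withdrawing side chain to raise the barrier slightly. It assumed that entropy would lower the free-energy value somewhat.

What should the saddle point look like? The forecaster thought that S7-C9 would be the weaker bond and would stretch further. It expected C3-O2 to trail. It pictured C9 as well on its way toward linear carbon dioxide. The forecaster judged that both bonds would be extended by like amounts beyond their normal lengths. It concluded that the transition state would be central, near neither the intact ring nor the separated fragments.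

Now to the calculation. The optimised saddle point has a single imaginary frequency of 440i cm-1, and the path runs in one stage.

What lengths do the breaking bonds take? In the calculation the carbon-oxygen bond shows C3-O2 at 1.36 Å at the reactant end of the path and C3-O2 at 2.03 Å at the transition state. The forecast of 1.95 Å for C3-O2 is 0.08 Å shorter than the calculated value and counts as a hit. For the sulfur-carbon bond the computed structures have S7-C9 at 1.79 Å at the reactant end of the path and S7-C9 at 2.23 Å at the transition state. The forecast of 2.30 Å for S7-C9 is 0.07 Å longer than the calculated value and counts as a hit.

How high is the climb to that saddle point? Barriers are counted from the minimum at the reactant end of the path; unless something else is named they are given in free energy (harmonic, 1 atm), in the gas phase, at ωB97M-V/def2-TZVP//B3LYP-D3(BJ)/def2-SVP. The step as drawn comes with a reaction energy in free energy (harmonic, 1 atm) between the minima at the two ends of the path at ωB97M-V/def2-TZVP//B3LYP-D3(BJ)/def2-SVP in the gas phase that comes to 14.4 kcal/mol. The calculation gives a barrier in free energy (harmonic, 1 atm) above the minimum at the reactant end of the path at ωB97M-V/def2-TZVP//B3LYP-D3(BJ)/def2-SVP in the gas phase that comes to 38.9 kcal/mol. The blind forecast of 31.0 kcal/mol for the barrier in free energy (harmonic, 1 atm) above the minimum at the reactant end of the path at ωB97M-V/def2-TZVP//B3LYP-D3(BJ)/def2-SVP in the gas phase lies 7.9 kcal/mol under the calculated value.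

What has happened to the bonding at the saddle point? Charges are IAO charges and bond orders are Wiberg bond orders in the IAO basis, at B3LYP-D3(BJ)/def2-SVP. The structure there has a C3-O2 bond order of 0.26 at the transition state and an S7-C9 bond order of 0.50. Beside them stand a C3-N8 bond order of 2.28 and a C9-O2 bond order of 1.54.

And the charges on the atoms that part company? O2 carries -0.30 e on O2 at the reactant end of the path and -0.44 e on O2 at the transition state. S7 carries 0.35 e on S7 at the reactant end of the path and 0.09 e on S7 at the transition state.

Where along the path does the transition state stand? C3-O2 stands at 75% of its change in bond order, and S7-C9 stands at 52% of its change in bond order. On average the two breaking bonds stand at 63% of their change in bond order. C3-O2 is further along than S7-C9 at the transition state. The forecaster's guess that S7-C9 would stretch further, with C3-O2 trailing, does not hold. The calculation assigns the step a synchronicity of 0.82 at the transition state. C3-O2 makes up 65% of the stretching of the two breaking bonds in the imaginary mode, and S7-C9 makes up 35% of the stretching of the two breaking bonds in the imaginary mode. The blind forecast that the transition state would be central does not hold: this is a late transition state.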